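A: Read the drawing first. `CC[N+:5]([BH-:8](C)C)=[C:2](C)C>>CC[N:5]([B:8](C)C)[CH:2](C)C` has an ethyl group on N5, which also carries B8 and is double-bonded to C2. B8 bears two methyl groups and H8, and C2 bears two methyl groups.

B: What moves?

A: H8 leaves B8 and ends on C2. The B8-H8 bond breaks, the H8-C2 bond forms, and C2-N5 drops to a single bond.

B: And the one change?

A: The partner `COC[N+:5]([BH-:8](C)C)=[C:2](C)C` puts a methoxymethyl group on that same N5. The varied group stands next to both C2 and B8, the two atoms between which H8 travels. Its oxygen sits one carbon away from N5.

B: What would one expect from the structures alone?

A: The forecaster reasoned that the oxygen would pull electron density from N5 through the saturated carbon. That should leave the positive charge sitting more heavily on C2. The forecaster argued that C2 would then be a better hydride acceptor. The forecaster judged that weaker donation from N5 to B8 would count for less at the barrier. The forecaster thought that a weak contact of the oxygen in the reactant might anchor it and eat into the gain. The forecaster expected the lower barrier for the methoxymethyl member and gave a size for the gap.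

B: And the energies?

A: Unless something else is named, an energy here is an electronic energy at ωB97M-V/def2-TZVP on geometries from B3LYP-D3(BJ)/def2-SVP in the gas phase, and a barrier is counted from the reactant at its lowest located minimum. The blind forecast that the methoxymethyl member would have the lower barrier holds: the barrier in electronic energy above the reactant at its lowest located minimum at ωB97M-V/def2-TZVP//B3LYP-D3(BJ)/def2-SVP in the gas phase for the ethyl member, 25.1 kcal/mol, is higher than that for the methoxymethyl member, 23.8 kcal/mol. On the size of the gap, the blind forecast of 1.5 kcal/mol for the gap by which the methoxymethyl member would lie below the other, both barriers taken in electronic energy above the reactant at its lowest located minimum at ωB97M-V/def2-TZVP//B3LYP-D3(BJ)/def2-SVP in the gas phase, came out 0.2 kcal/mol too large, which counts as a hit.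

B: State the effect of the group on its own.

A: In the calculation, the barrier in electronic energy above the reactant at its lowest located minimum at ωB97M-V/def2-TZVP//B3LYP-D3(BJ)/def2-SVP in the gas phase of the ethyl member lies 1.3 kcal/mol above that of the methoxymethyl member.

B: Now the two transition states. The group stands next to C2, so take H8-C2, then B8-H8.

A: By bond order is meant the Wiberg bond order in the IAO basis, at B3LYP-D3(BJ)/def2-SVP. From the optimised structures, the two members are about the same in the H8-C2 distance, the B8-H8 distance, the mean share of their change in bond order that the two forming and breaking bonds have made and the synchronicity, all at the transition state.

B: Where do they stand on the path?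

A: The transition state is early in both members.

B: And where does the step end?

A: It ends at `CC[N:5]([B:8](C)C)[CH:2](C)C` for the ethyl member and at `COC[N:5]([B:8](C)C)[CH:2](C)C` for the methoxymethyl member, each with the former H8 on C2. The calculation finds that the reaction energy in electronic energy between the separate, relaxed molecules of the two sides at ωB97M-V/def2-TZVP//B3LYP-D3(BJ)/def2-SVP in the gas phase for the methoxymethyl member, -32.1 kcal/mol, is lower than that for the ethyl member, -29.7 kcal/mol.

B: What about the barriers at the level of the geometries?

A: There the calculation has it that the barrier in electronic energy above the reactant at its lowest located minimum at B3LYP-D3(BJ)/def2-SVP in the gas phase for the methoxymethyl member, 23.9 kcal/mol, is lower than that for the ethyl member, 25.6 kcal/mol.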